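What can be read off the drawn structures before any number is asked for? In `C/[CH:7]=[C:9](\N)[N:5]=[O:6]` a nitroso group, N5 and O6, hangs on C9, and C9 also bears an amino group and is doubly bonded to C7. The step is `C/[CH:7]=[C:9](\N)[N:5]=[O:6]>>C[CH:7]1[O:6][N:5]=[C:9]1N`. The bond C7-O6 forms, and a ring of C7, O6, N5 and C9 results. The second reaction, `N/[CH:7]=[C:9](\N)[N:5]=[O:6]>>N[CH:7]1[O:6][N:5]=[C:9]1N`, has the same skeleton. The one thing changed is the group on C7: a methyl group in one member, an amino group in the other. That group sits directly on an atom that receives a new bond.

What would one say from the structures alone? The forecaster reasoned that an amino group on C7 would push its lone pair through the alkene toward the nitroso group. It reasoned that this donation would stabilise the open chain and would make C7 less receptive to O6. The forecaster thought that a methyl group would do little either way. It therefore expected the methyl member to close the ring more readily, with a gap of some kilocalories between the two.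

Before any energy can be weighed, its convention has to be known: energies are given in electronic energy at ωB97M-V/def2-TZVP//B3LYP-D3(BJ)/def2-SVP in the gas phase, unless something else is named, and a barrier is counted from the minimum at the reactant end of the path. Concerning the two barriers, the blind forecast that the methyl member would have the lower barrier does not hold: the barrier in electronic energy above the minimum at the reactant end of the path at ωB97M-V/def2-TZVP//B3LYP-D3(BJ)/def2-SVP in the gas phase for the methyl member, 31.8 kcal/mol, is higher than that for the amino member, 20.3 kcal/mol. On the size of the difference, the blind forecast of 4.0 kcal/mol for the gap by which the methyl member would lie below the other, both barriers taken in electronic energy above the minimum at the reactant end of the path at ωB97M-V/def2-TZVP//B3LYP-D3(BJ)/def2-SVP in the gas phase, came out 15.5 kcal/mol too large. Stated from one member to the other, the barrier in electronic energy above the minimum at the reactant end of the path at ωB97M-V/def2-TZVP//B3LYP-D3(BJ)/def2-SVP in the gas phase of the amino member lies 11.5 kcal/mol below that of the methyl member.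

Where does each step end? In the calculation, the reaction energy in electronic energy between the minima at the two ends of the path at ωB97M-V/def2-TZVP//B3LYP-D3(BJ)/def2-SVP in the gas phase for the amino member, -4.0 kcal/mol, is higher than that for the methyl member, -8.9 kcal/mol. And where along the path does the saddle point lie? The computed paths say that the transition state is central in both members.

The changed group stands on C7. The bond to ask about next is C7-O6, and that calls for definitions: by bond order is meant the Wiberg bond order in the IAO basis, by charge the IAO charge, at B3LYP-D3(BJ)/def2-SVP. How far has this bond come at each saddle point? According to the bond orders, the share of its change in bond order that C7-O6 has made at the transition state of the methyl member, 53%, is larger than that at the transition state of the amino member, 40%.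

What charge do the two ends of the new bond carry there? For the carbon end, the charge on C7 at the transition state of the methyl member, -0.01 e, is more negative than that at the transition state of the amino member, 0.07 e. For the oxygen end, the charge on O6 at the transition state of the methyl member, -0.32 e, is more positive than that at the transition state of the amino member, -0.41 e.

Does the progress of C7-O6 go along with the barrier in this pair?

In this pair the lower barrier in electronic energy above the minimum at the reactant end of the path at ωB97M-V/def2-TZVP//B3LYP-D3(BJ)/def2-SVP in the gas phase goes with the smaller share of its change in bond order that C7-O6 has made at the transition state.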